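Question: in `N=[C:5]=[CH:2][C:9](N)(N)[CH2:1]N>>[H]/N=[C:5](/[CH:2]=[C:9](N)N)[CH2:1]N`, which bonds change, what does the transition state look like, and how high is the barrier?

The answer begins with the drawn structures. In the reactant `N=[C:5]=[CH:2][C:9](N)(N)[CH2:1]N`, C9 is a saturated carbon that bears two amino groups and is bonded to C2 and to C1. C1 is a methylene carbon that carries an amino group of its own. C2 has one hydrogen and is doubly bonded to C5, and C5 in turn is doubly bonded to a nitrogen that has one hydrogen. In the product `[H]/N=[C:5](/[CH:2]=[C:9](N)N)[CH2:1]N`, C1 is attached to C5, and the two amino groups remain on C9. Two bonds are therefore exchanged: C1-C9 breaks and C1-C5 forms. Around them, C5-C2 drops to a single bond and C9-C2 rises to a double bond. No hydrogen changes place. The atoms C1, C9, C2 and C5 make up a ring of four atoms at the transition state, so the aminomethyl group is handed from one end of a three-carbon unit to the other end.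

What would one expect from the structures alone? The forecaster reasoned that a saturated carbon bridging two centres with an atom between them should have poor overlap, so that the shift should be costly. It thought that the two amino groups on C9 would let that carbon release C1 readily, and that C5 would accept it as the electrophilic centre. The forecaster judged the product to be the more stable side, so that the new bond should be only weakly made at the transition state. The barrier was expected to be high without being extreme. The forming contact was expected to be long, and the breaking bond was expected to be stretched but the shorter of the two distances. The forecaster concluded that the breaking bond would be the one further along.

Now the geometry of the saddle point. The calculation gives 2.49 Å for C1-C9 and 2.28 Å for C1-C5 at the transition state. On the breaking bond: the forecast of 2.10 Å for C1-C9 is 0.39 Å shorter than the calculated value. On the forming bond: the forecast of 2.30 Å for C1-C5 is 0.02 Å longer than the calculated value and counts as a hit.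

How far has each bond changed there? A word on the measures is needed: the bond orders are of Wiberg's kind, in the IAO basis and the charges are IAO charges, at B3LYP-D3(BJ)/def2-SVP on the data set's geometries. On the breaking bond, C1-C9 has made 76% of its change in bond order at the transition state, and the calculation finds a bond order of 0.23 for C1-C9. On the forming bond, C1-C5 has made 33% of its change in bond order, with a bond order of 0.33 for C1-C5. On the two bonds side by side: the blind forecast that C1-C9 would be further along than C1-C5 at the transition state holds: C1-C9 is further along than C1-C5 at the transition state. As a mean, the two forming and breaking bonds have made 55% of their change in bond order on average at the transition state, and this is a central transition state. The two flanking bonds of the four-atom ring show a bond order of 1.59 for C5-C2 at the transition state and a bond order of 1.06 for C9-C2.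

Where does the charge sit on the migrating carbon and on the two carbons between which it is held? The calculation gives C1 with a charge of -0.38 e, beside C9 with a charge of 0.33 e and C5 with a charge of 0.20 e.

Only now the energies, with their convention: what follows is electronic energy at B3LYP-D3/TZVP in the gas phase wherever nothing else is named, with each barrier counted from the reactant as the data set optimised it on its own. Bond orders and charges are ours, at B3LYP-D3(BJ)/def2-SVP on the geometries of the RGD1 data set; the energies are that set's own, at B3LYP-D3/TZVP; the set assigned the saddle point to this reaction with a trained classifier, and it reports no path followed from it at a DFT level. The data set lists this step in the opposite direction: the side told here as the reactant is the one that it lists as the product, and the barrier told here is counted from the data set's own energies of the saddle point and of that side. For the step as told, the calculation gives a barrier in electronic energy at B3LYP-D3/TZVP in the gas phase (above the reactant as the data set optimised it on its own) that comes to 53.0 kcal/mol. On the height of the barrier: the blind forecast of 45.0 kcal/mol for the barrier in electronic energy at B3LYP-D3/TZVP in the gas phase (above the reactant as the data set optimised it on its own) lies 8.0 kcal/mol under the calculated value. Comparing the two sides, the calculation gives a reaction energy in electronic energy at B3LYP-D3/TZVP in the gas phase (between the molecules of the two sides, each as the data set optimised it on its own) that comes to -29.6 kcal/mol. For the way back, the calculation gives an 82.7 kcal/mol reverse barrier in electronic energy at B3LYP-D3/TZVP in the gas phase (above the product as the data set optimised it on its own).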